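In `COC(OC)[CH2:9][C:5][N:1](C)C>>COC(OC)/[CH:9]=[CH:5]\[N:1](C)C`, the bond to be made is H9-C5 and the bond to be broken is H9-C9. As drawn, from left to right, this step is a 1,2-shift of hydrogen in a singlet carbene. The reactant is an open chain with no ring. Its backbone runs from the acetal carbon, which bears two methoxy groups and one hydrogen, to C9, from C9 to C5, and from C5 to N1, which bears two methyl groups. C9 is a methylene carbon: it holds H9, a second hydrogen, the acetal carbon and C5. C5 is the carbene carbon, and as drawn it has two neighbours, C9 and N1, and no hydrogen at all. The two reacting carbons are directly bonded, so H9 passes between neighbouring atoms. The second hydrogen on C9 stays on C9, and the acetal carbon stays bonded to C9. The methoxy groups and the methyl groups on N1 lie outside the bonds that change. C5-N1 is drawn as a single bond on both sides of the arrow. The product is an enamine and an isomer of the reactant: C9-C5 rises to a double bond, C5 now bears the former H9 and N1, and C9 bears its remaining hydrogen and the acetal carbon. The new double bond is drawn with N1 and the acetal carbon on the same side. Both barriers are electronic energies in the gas phase, counted from the reactant at its lowest located minimum, on geometries from B3LYP-D3(BJ)/def2-SVP. 32.8 kcal/mol at B3LYP/def2-SVP, 31.9 kcal/mol at B3LYP-D3(BJ)/def2-SVP: this step's barrier moves by -0.9 kcal/mol between the two. In its class, 117 steps computed alike, the same change comes to +0.3 kcal/mol in the median and to between 0.0 kcal/mol and +1.3 kcal/mol in eight of ten: this step lies under the lower end of that span. A small median move, +0.3 kcal/mol: what counts on a next step of this class computed alike is the allowance, 1.0 kcal/mol around the barrier at B3LYP/def2-SVP with the median added: it held in eight of ten or more of these steps. For this step the sum is 33.1 kcal/mol and the barrier at B3LYP-D3(BJ)/def2-SVP 31.9 kcal/mol: 1.2 kcal/mol apart, outside the allowance; taken as it is, the barrier at B3LYP/def2-SVP misses that at B3LYP-D3(BJ)/def2-SVP by 0.9 kcal/mol; this step is one of the 117 steps counted.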